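`C[C:3](=[S:2])[O:9][c:1]1ccccc1[N+](=O)[O-]>>C[C:3]([S:2][c:1]1ccccc1[N+](=O)[O-])=[O:9]`

`C[C:3](=[S:2])[O:9][c:1]1ccccc1Oc1ccccc1>>C[C:3]([S:2][c:1]1ccccc1Oc1ccccc1)=[O:9]`

The two reactions shown share their class: either one, taken from left to right as drawn, is a 1,3 shift of an aryl group from oxygen to sulfur in O-aryl thiono compounds.

The nitro member and the phenoxy member share one reacting core: in each, the four atoms C1, S2, C3 and O9 carry the change, and C1 is a carbon of a benzene ring. On the left-hand side of each reaction stands an O-aryl thiono compound. There, C3 bears a methyl group, a double bond to S2 and a single bond to O9, and O9 links C3 to the ring at C1. On the right-hand side stands an isomer of that compound. Here, C3 has a double bond to O9 and a single bond to S2, and S2 links C3 to the ring at C1. In both reactions the C1-S2 bond forms and the C1-O9 bond breaks. O9-C3 rises to a double bond, and C3-S2 drops to a single bond.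

The one group that is changed is a substituent on the ring. The nitro member carries a nitro group, a nitrogen bearing two oxygens. The phenoxy member carries a phenoxy group, an oxygen joined to a second benzene ring, which lies further off. Each group stands on the ring carbon next to C1, on both sides of the reaction. That ring carbon is one bond from C1, two bonds from O9 on the left-hand side and two bonds from S2 on the right-hand side.

Neither the kind of energy nor the medium changes: each number is an electronic reaction energy in the gas phase; which member has the lower, that is the more negative, reaction energy is said only for differences above 1.0 kcal/mol; a reaction energy is, for both members, the difference between the reactant and the product, each at its lowest located minimum, left-hand side subtracted from right-hand side; the four numbers rest on the structures optimised at B3LYP-D3(BJ)/def2-SVP.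

The nitro member has a reaction energy of -10.5 kcal/mol at B3LYP-D3(BJ)/def2-SVP, the phenoxy member one of -11.9 kcal/mol; the phenoxy member's reaction energy is the lower of the two, by 1.4 kcal/mol.

At B3LYP-D3(BJ)/def2-TZVP the reaction energy of the nitro member is -12.9 kcal/mol and that of the phenoxy member -14.4 kcal/mol: the phenoxy member is lower in reaction energy by 1.5 kcal/mol.

The difference, the phenoxy member's reaction energy less the nitro member's, is what a formal exchange would cost or give: the phenoxy member's reaction forwards together with the nitro member's backwards.

Between B3LYP-D3(BJ)/def2-SVP and B3LYP-D3(BJ)/def2-TZVP the shifts in reaction energy are -2.4 kcal/mol for the nitro member, -2.5 kcal/mol for the phenoxy member; that takes the difference from -1.4 kcal/mol to -1.5 kcal/mol: a change of 0.1 kcal/mol.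

From 145 reactions of this class 160 pairs were formed and counted: by size, reaction energies shift by 2.4 kcal/mol in the median and differences change by 0.1 kcal/mol; eight in ten differences change by no more than 0.4 kcal/mol; for the 60 pairs that can be ranked at B3LYP-D3(BJ)/def2-SVP, the ranking at B3LYP-D3(BJ)/def2-TZVP is the same in 51, reversed in none and too close to call in 9; this pair was itself counted for the class.

Given a further pair from this class, estimate the difference at B3LYP-D3(BJ)/def2-TZVP by the one at B3LYP-D3(BJ)/def2-SVP; eight times out of ten the two lie within 0.4 kcal/mol; of the 60 ranked pairs the ranking survives in 51; a difference changes by 0.1 kcal/mol in the median, a reaction energy on its own shifts by 2.4 kcal/mol: at least twice as much; the 0.4 kcal/mol reflects how the differences scatter, not how accurate either level is.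

Held against that rule, this pair's difference changes by 0.1 kcal/mol, within the rule's 0.4 kcal/mol; at B3LYP-D3(BJ)/def2-SVP as at B3LYP-D3(BJ)/def2-TZVP, the lower reaction energy belongs to the phenoxy member.

How often such an estimate holds was counted on some computed cases of the class; for further cases it may hold less often.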